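The drawing commits to this much and no further: `OC/[C:3](=[CH:5]\COC[CH:8]=[CH2:6])[CH:2]=[CH2:7]>>OC[C:3]1=[CH:2][CH2:7][CH2:6][C@@H:8]2COC[C@@H:5]21`. A hydroxymethyl group sits on C3, which carries a double bond to C5 and a single bond to C2. C2 is double-bonded to C7, a methylene end. C5 carries the tether: a methylene, the ether oxygen and another methylene, ending at C8. C8 is double-bonded to C6, a second methylene end. Two bonds form, C5-C8 and C7-C6. C3-C2 rises to a double bond, and C5-C3, C2-C7 and C8-C6 drop to single bonds. The structure on the right of the arrow holds a six-membered carbon ring fused to a five-membered ring that contains the oxygen.

As drawn, from left to right, this step is an intramolecular Diels-Alder reaction.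

The forecaster judged that neither reacting unit was electronically activated, and it thought that the hydroxymethyl group would influence the chain ends only modestly. The forecaster argued that the barrier should be that of a largely unpolarised reaction, lowered somewhat by the tether. The forecaster reasoned that the short tether would hold C5 and C8 close, so C5-C8 should run ahead of C7-C6. It expected a central transition state with both bonds partly made, and it expected the whole change to run in one stage.

A sceptic wants the terms settled: unless something else is named, barriers are counted from the minimum at the reactant end of the path and given in electronic energy, in the gas phase, at B3LYP-D3(BJ)/def2-SVP. Likewise, by bond order is meant the Wiberg bond order in the IAO basis, by charge the IAO charge.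

How far apart do C5 and C8 stand on the climb, and C7 and C6? The point at 26% of the stretch of the path in which the bonds change has an electronic energy at B3LYP-D3(BJ)/def2-SVP in the gas phase of 13.0 kcal/mol above the minimum at the reactant end of the path, with 2.48 Å for C5-C8 (bond order 0.11), 2.58 Å for C7-C6 (0.12).

Where does the transition state lie? The transition state comes at 48% of the stretch of the path in which the bonds change.

How high is that saddle point? The calculation returns a barrier of 22.3 kcal/mol at ωB97M-V/def2-TZVP//B3LYP-D3(BJ)/def2-SVP in the gas phase, in electronic energy, above the minimum at the reactant end of the path. Right beside it stands a barrier of 16.6 kcal/mol at B3LYP-D3(BJ)/def2-SVP in the gas phase, in electronic energy, above the minimum at the reactant end of the path. The blind forecast of 22.0 kcal/mol for the barrier in electronic energy above the minimum at the reactant end of the path at B3LYP-D3(BJ)/def2-SVP in the gas phase came out 5.4 kcal/mol too high.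

Does C5-C8 really go ahead of C7-C6? The blind forecast that C5-C8 would change before C7-C6 along the path does not hold: along the path C7-C6 and C5-C8 change together.

How many stages does the change take? The forecast that the path would run in one stage holds: along the path the bonds change in one stage.

And how far have the two forming bonds come at the saddle point? The blind forecast that the transition state would be central does not hold: at the transition state the two forming bonds stand, on average, at 32% of their change in bond order; under 40% counts as early and over 60% as late, so it is early; the per cent of the stretch measures something else, the place on the way.

What do C5-C8 and C7-C6 look like right at the top of the climb? The point at 50% of the stretch of the path in which the bonds change has an electronic energy at B3LYP-D3(BJ)/def2-SVP in the gas phase of 16.7 kcal/mol above the minimum at the reactant end of the path, with 2.25 Å for C5-C8 (bond order 0.32), 2.29 Å for C7-C6 (0.36). The point at 50% of that stretch is not the path's end: its energy stands 54.7 kcal/mol above the minimum at the product end of the path. Next comes a reaction energy of -38.0 kcal/mol at B3LYP-D3(BJ)/def2-SVP in the gas phase, in electronic energy, between the minima at the two ends of the path.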